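In `c1ccc([C:2]#[N+:7][S-:8])cc1.CCO[C:6](C)=[CH2:9]>>CCO[C@@:6]1(C)[S:8][N:7]=[C:2](c2ccccc2)[CH2:9]1`, two bonds have to be made, C2-C9 and S8-C6, and none is broken outright. C9-C6 drops to a single bond, and C2-N7, drawn triple in `[S-:8][N+:7]#[C:2]c1ccccc1`, is drawn double in `CCO[C@:6]1(C)[CH2:9][C:2](c2ccccc2)=[N:7][S:8]1`. S8 carries the formal negative charge and N7 the formal positive charge of the starting molecule. C2 bears the phenyl ring, C6 bears the ethoxy and methyl groups, and C9 is the methylene end. The product holds a five-membered ring of sulfur, nitrogen and three carbons. As drawn, from left to right, this step is a 1,3-dipolar cycloaddition of a nitrile sulfide to an alkene.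

How high is the barrier of this step, and which barrier is meant: one in bare electronic energy, or one with thermal terms on top? What happens to the number when the same structures are taken to another level of theory?

The setting, unless another is named: electronic energy, ωB97M-V/def2-TZVP//B3LYP-D3(BJ)/def2-SVP, the gas phase, with a barrier measured from the separated molecules. The calculation gives a 13.1 kcal/mol barrier at ωB97M-V/def2-TZVP//B3LYP-D3(BJ)/def2-SVP in the gas phase, in electronic energy, above the separated molecules.

Zero-point energy is the first term to consider, and with it the saddle point stands at a 14.0 kcal/mol barrier at ωB97M-V/def2-TZVP//B3LYP-D3(BJ)/def2-SVP in the gas phase, in electronic energy with zero-point energy, above the separated molecules. Going from electronic energy to electronic energy with zero-point energy at B3LYP-D3(BJ)/def2-SVP in the gas phase moves the barrier, counted from the separated molecules, by 0.9 kcal/mol: the two values count as about the same.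

The enthalpy of activation is the enthalpy difference between saddle point and reactants: the electronic energy difference plus zero-point energy, thermal energy and the pressure-volume term. For this step it comes out as a 13.7 kcal/mol barrier at ωB97M-V/def2-TZVP//B3LYP-D3(BJ)/def2-SVP in the gas phase, in enthalpy, above the separated molecules. Going from electronic energy to enthalpy at B3LYP-D3(BJ)/def2-SVP in the gas phase moves the barrier, counted from the separated molecules, by 0.6 kcal/mol: the two values count as about the same.

Free energy is the next kind, and its harmonic form gives a 26.6 kcal/mol barrier at ωB97M-V/def2-TZVP//B3LYP-D3(BJ)/def2-SVP in the gas phase, in free energy (harmonic, 1 atm), above the separated molecules. Going from electronic energy to free energy (harmonic, 1 atm) at B3LYP-D3(BJ)/def2-SVP in the gas phase raises the barrier, counted from the separated molecules, by 13.5 kcal/mol.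

What does the treatment of the low modes do to that figure? With low modes after Grimme, the saddle point stands at a 27.4 kcal/mol barrier at ωB97M-V/def2-TZVP//B3LYP-D3(BJ)/def2-SVP in the gas phase, in free energy (low modes after Grimme, 1 atm), above the separated molecules. Going from electronic energy to free energy (low modes after Grimme, 1 atm) at B3LYP-D3(BJ)/def2-SVP in the gas phase raises the barrier, counted from the separated molecules, by 14.3 kcal/mol.

And the standard state? The harmonic treatment now gives a 24.7 kcal/mol barrier at ωB97M-V/def2-TZVP//B3LYP-D3(BJ)/def2-SVP in the gas phase, in free energy (harmonic, 1 M), above the separated molecules. Going from electronic energy to free energy (harmonic, 1 M) at B3LYP-D3(BJ)/def2-SVP in the gas phase raises the barrier, counted from the separated molecules, by 11.6 kcal/mol. With low modes after Grimme, the same standard state brings a 25.5 kcal/mol barrier at ωB97M-V/def2-TZVP//B3LYP-D3(BJ)/def2-SVP in the gas phase, in free energy (low modes after Grimme, 1 M), above the separated molecules. Going from electronic energy to free energy (low modes after Grimme, 1 M) at B3LYP-D3(BJ)/def2-SVP in the gas phase raises the barrier, counted from the separated molecules, by 12.4 kcal/mol.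

The level of theory is the remaining question. One set of structures, the saddle point and the minima on both sides as optimised at B3LYP-D3(BJ)/def2-SVP, gives a barrier in electronic energy above the separated molecules in the gas phase of 6.4 kcal/mol at B3LYP-D3(BJ)/def2-SVP, 17.2 kcal/mol at B3LYP/6-31G(d), 9.6 kcal/mol at PBE0-D3(BJ)/def2-TZVP, 12.8 kcal/mol at ωB97X-D/6-311+G(d,p) and 13.1 kcal/mol at ωB97M-V/def2-TZVP. Three of the other levels can be set against the level of the geometries. For the first, in electronic energy in the gas phase, the change from B3LYP-D3(BJ)/def2-SVP to PBE0-D3(BJ)/def2-TZVP//B3LYP-D3(BJ)/def2-SVP raises the barrier, counted from the separated molecules, by 3.2 kcal/mol. For the second, in electronic energy in the gas phase, the change from B3LYP-D3(BJ)/def2-SVP to ωB97X-D/6-311+G(d,p)//B3LYP-D3(BJ)/def2-SVP raises the barrier, counted from the separated molecules, by 6.4 kcal/mol. For the third, in electronic energy in the gas phase, the change from B3LYP-D3(BJ)/def2-SVP to B3LYP/6-31G(d)//B3LYP-D3(BJ)/def2-SVP raises the barrier, counted from the separated molecules, by 10.8 kcal/mol.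

The path ends at the ring. The step has a -41.3 kcal/mol reaction energy at ωB97M-V/def2-TZVP//B3LYP-D3(BJ)/def2-SVP in the gas phase, in electronic energy, between the minima at the two ends of the path. The step also has a -32.2 kcal/mol reaction energy at B3LYP-D3(BJ)/def2-SVP in the gas phase, in electronic energy, between the minima at the two ends of the path.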